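Start with the drawing, `CC(=O)/[CH:1]=[N+:5](/C)[O-:3].C[C:6]([N+](=O)[O-])=[CH2:9]>>CC(=O)[C@@H:1]1[N:5](C)[O:3][C@@:6](C)([N+](=O)[O-])[CH2:9]1`, and ask which groups sit on the reacting atoms. As drawn, from left to right, this step is a 1,3-dipolar cycloaddition of a nitrone to an alkene. What does the nitrone carry? C1 bears one hydrogen and an acetyl group, whose carbonyl carbon is bonded straight to C1. N5 is double-bonded to C1 and carries a methyl group and a formal positive charge, and O3 on N5 carries the formal negative charge. And the alkene? C6 bears a methyl group and a nitro group, whose nitrogen is bonded directly to C6, and C9 is a methylene end, double-bonded to C6. Which bonds must change? Two bonds form: C1-C9 joins the nitrone's carbon to the methylene end, and O3-C6 joins the nitrone's oxygen to the carbon with the nitro group. C1-N5 drops to a single bond, and so does C9-C6. What is new in the product? It has a five-membered ring of C1, N5, O3, C6 and C9, in which N5 and O3 carry no formal charge. C1 and C6 are now stereocentres.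

B3LYP-D3(BJ)/def2-SVP for energies, geometries and harmonic frequencies alike, ideal gases at 298.15 K and 1 atm each; in this class two molecules meet at the saddle point, and barriers count from the separated molecules. Three terms lead from the electronic barrier to the free energy of activation: zero-point energy, thermal enthalpy, and minus the temperature times the entropy, each as a change. This step's barrier: 3.0 kcal/mol in electronic energy, 17.2 kcal/mol in free energy; the correction is +14.2 kcal/mol. By itself the entropy term is +13.6 kcal/mol: two molecules that moved freely are one unit at the saddle point, and that motion is now vibration. Over 318 counted steps of the class: a median correction of +14.6 kcal/mol, +13.6 kcal/mol to +15.5 kcal/mol for four in five; this step's correction lies inside that range. The rule to carry over: electronic barrier plus 14.6 kcal/mol gives the barrier in free energy, within 1.0 kcal/mol for at least four in five counted steps. Checked on this step itself: 17.6 kcal/mol from the rule, 17.2 kcal/mol from the calculation, a distance of 0.4 kcal/mol, inside the margin.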